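The opening thought on seeing `C[S:9]C.C#C[CH2:2][N+:8](C)(C)C>>C#C[CH2:2][S+:9](C)C.C[N:8](C)C` is of one carbon, C2, where S9-C2 forms and C2-N8 breaks. As drawn, from left to right, this step is a bimolecular transfer of an alkyl group from an onium salt to a sulfide. Partner A is `C[S:9]C`, which bears S9, and partner B is `C#C[CH2:2][N+:8](C)(C)C`, which bears C2 and N8. In the drawing, C2 is a methylene carbon joined to the alkyne on one side and to the positively charged nitrogen N8 on the other. N8 carries three methyl groups, and S9 is a neutral sulfur carrying two.

The forecaster pictured S9 bringing a lone pair in along the axis opposite N8. It reasoned that C2-N8 would lengthen until the amine was released, and that the positive charge would pass from nitrogen to sulfur. The forecaster thought the three methyl groups on N8 would make a neutral, well-behaved leaving group. It expected the two methyl groups on S9 to make the sulfur soft and polarizable, suited to attack at a saturated carbon. The forecaster argued that the adjacent alkyne could overlap with a developing orbital at C2, and that this overlap would lower the barrier. The forecaster judged that sulfur would hold the charge less well than nitrogen, and it reasoned that the step should therefore be somewhat uphill. It expected a late transition state, one that would look more like the product than the reactant. The forecaster expected C2-N8 to be stretched well beyond its normal length, and it expected S9-C2 to be fairly short already. The forecaster concluded with one figure for the electronic barrier of a charge-transferring displacement at an activated primary carbon.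

Now to the calculation, beginning with the geometry of the top of the path. The saddle point has a single imaginary frequency of 412i cm-1 and an angle S9-C2-N8 of 166° at the transition state. That mode involves both reacting bonds: of the stretching of the two forming and breaking bonds in the imaginary mode, S9-C2 makes up 50%. Along the path the bonds change in one stage.

The drawing cannot give the distances at the saddle point, so the lengths come next. Start with the bond that breaks. Partner B enters with C2-N8 at 1.52 Å at the reactant end of the path, and the saddle point has C2-N8 at 2.29 Å at the transition state. The forecast of 2.15 Å for C2-N8 was 0.14 Å too short, which counts as a hit.

Now the bond that forms. The product, `C#C[CH2:2][S+:9](C)C`, carries S9-C2 at 1.85 Å at the product end of the path, and the saddle point has S9-C2 at 2.35 Å at the transition state. The forecast of 2.35 Å for S9-C2 was exactly right, which counts as a hit.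

Distances alone leave open how far each bond has changed in electronic terms. By bond order is meant the Wiberg bond order in the IAO basis, by charge the IAO charge, at B3LYP-D3(BJ)/ma-def2-SVP (with p functions on hydrogen). The saddle point has S9-C2 with a bond order of 0.47 at the transition state and C2-N8 with a bond order of 0.27. S9-C2 stands at 52% of its change in bond order, and C2-N8 stands at 72% of its change in bond order. On average the two forming and breaking bonds stand at 62% of their change in bond order. The blind forecast that the transition state would be late holds: the transition state is late.

The charges on the three reacting atoms come next, each read at both points of the path. At sulfur the path runs from 0.04 e on S9 at the reactant end of the path to 0.39 e on S9 at the transition state. At the central carbon it runs from -0.16 e on C2 at the reactant end of the path to -0.17 e on C2 at the transition state. At nitrogen it runs from 0.08 e on N8 at the reactant end of the path to -0.13 e on N8 at the transition state. Counted over whole molecules, partner A has given up 0.47 e of charge at the transition state, and partner B has taken up 0.47 e of charge at the transition state.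

Energies come after the shapes and the charges. Energies are given in electronic energy at ωB97M-V/def2-TZVP//B3LYP-D3(BJ)/ma-def2-SVP (with p functions on hydrogen) in a conductor-like polarizable continuum model of acetonitrile and a barrier is counted from the separated molecules, unless something else is named; the geometries were optimised in that medium too. The frontier orbitals of the separate partners are the place to start. Partner A has the HOMO of partner A at -6.3 eV at B3LYP-D3(BJ)/ma-def2-SVP (with p functions on hydrogen) and the LUMO of partner A at 0.4 eV at B3LYP-D3(BJ)/ma-def2-SVP (with p functions on hydrogen). Partner B has the HOMO of partner B at -8.3 eV at B3LYP-D3(BJ)/ma-def2-SVP (with p functions on hydrogen) and the LUMO of partner B at -0.6 eV at B3LYP-D3(BJ)/ma-def2-SVP (with p functions on hydrogen). The gap from the HOMO of partner A to the LUMO of partner B at B3LYP-D3(BJ)/ma-def2-SVP (with p functions on hydrogen), 5.7 eV, is smaller than the gap from the HOMO of partner B to the LUMO of partner A at B3LYP-D3(BJ)/ma-def2-SVP (with p functions on hydrogen), 8.7 eV.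

The next question is what each partner pays to reach the saddle-point geometry, and what the two get back from each other there. Partner A needs 0.4 kcal/mol of electronic energy to distort partner A into its transition-state shape at B3LYP-D3(BJ)/ma-def2-SVP (with p functions on hydrogen) in a conductor-like polarizable continuum model of acetonitrile. Partner B needs 42.9 kcal/mol of electronic energy to distort partner B into its transition-state shape at B3LYP-D3(BJ)/ma-def2-SVP (with p functions on hydrogen) in a conductor-like polarizable continuum model of acetonitrile. Once distorted, the partners meet with an electronic interaction energy of -17.4 kcal/mol between the two distorted partners at the transition state at B3LYP-D3(BJ)/ma-def2-SVP (with p functions on hydrogen) in a conductor-like polarizable continuum model of acetonitrile. The 0.4 kcal/mol of electronic energy to distort partner A, the 42.9 kcal/mol of electronic energy to distort partner B and the electronic interaction energy of -17.4 kcal/mol between them add up to the barrier of 25.9 kcal/mol in electronic energy above the separated molecules at B3LYP-D3(BJ)/ma-def2-SVP (with p functions on hydrogen) in a conductor-like polarizable continuum model of acetonitrile.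

What remains is the energy of the whole step and the height of its barrier. For the overall step the calculation reports an 18.0 kcal/mol reaction energy in electronic energy between the separate, relaxed molecules of the two sides at ωB97M-V/def2-TZVP//B3LYP-D3(BJ)/ma-def2-SVP (with p functions on hydrogen) in a conductor-like polarizable continuum model of acetonitrile. For the height of the saddle point it arrives at a 33.4 kcal/mol barrier in electronic energy above the separated molecules at ωB97M-V/def2-TZVP//B3LYP-D3(BJ)/ma-def2-SVP (with p functions on hydrogen) in a conductor-like polarizable continuum model of acetonitrile. The blind forecast of 24.0 kcal/mol for the barrier in electronic energy above the separated molecules at ωB97M-V/def2-TZVP//B3LYP-D3(BJ)/ma-def2-SVP (with p functions on hydrogen) in a conductor-like polarizable continuum model of acetonitrile was 9.4 kcal/mol too low.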